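`CC[N+:5](=[CH2:10])[C-:7](C)[CH:3]=[C:4](C)[CH3:8]`

The bond H8-C8 has to break and the bond H8-C10 has to form in the step `CC[N+:5](=[CH2:10])[C-:7](C)[CH:3]=[C:4](C)[CH3:8]>>CC[N:5]([CH3:10])/[C:7](C)=[CH:3]\[C:4](C)=[CH2:8]`. As drawn, from left to right, this step is a [1,6] shift of hydrogen from a methyl group, cis to the dipole on the far carbon of the vinyl group, to the methylene end of a vinyl azomethine ylide, giving an N-methyl-1-aminodiene. Read atom by atom, the left-hand structure has N5 with an ethyl group, a double bond to C10 and a single bond to C7, and N5 bears the formal positive charge. C7 bears the formal negative charge, a methyl group and the link to C3. C3 is joined by a double bond to C4, and C4 carries two methyl groups, one of which is C8, the carbon that holds H8. In the right-hand structure the former H8 stands on C10, which has become a methyl group on N5, and C8 has become a methylene end. N5 and C7 carry no formal charge there. As drawn, N5-C10 drops to a single bond, C4-C3 drops to a single bond, C3-C7 rises to a double bond and C8-C4 rises to a double bond. C10 and C8 stand at the two ends of the chain C10, N5, C7, C3, C4, C8, so H8 passes from one end of that chain to the other. H8 is the atom that changes its partner; C8 and C10 are the carbons it leaves and reaches. What the drawing leaves open is the energy of this passage and the place of the transition state on it.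

For what comes next, the level is B3LYP-D3(BJ)/def2-SVP in the gas phase, the energies are given in electronic energy and a barrier is counted from the minimum at the reactant end of the path, unless something else is named. For the bonds, by bond order is meant the Wiberg bond order in the IAO basis, by charge the IAO charge. The path runs in one stage. For H8 between C8 and C10, once 1% of the stretch of the path in which the bonds change lies behind, the electronic energy at B3LYP-D3(BJ)/def2-SVP in the gas phase has come to 0.8 kcal/mol above the minimum at the reactant end of the path; H8-C10 measures 1.94 Å (bond order 0.11), H8-C8 measures 1.13 Å (0.83). Where on the path does the transition state lie? 39% of the stretch of the path in which the bonds change lies before the transition state. How high does it stand? The calculation gives a 2.7 kcal/mol barrier above the minimum at the reactant end of the path, in electronic energy at B3LYP-D3(BJ)/def2-SVP in the gas phase. Beside it stands a 5.0 kcal/mol barrier above the minimum at the reactant end of the path, in electronic energy at ωB97M-V/def2-TZVP//B3LYP-D3(BJ)/def2-SVP in the gas phase. How far have the bond changes come at that point? Judged by how far the bond changes have come at the transition state, 32% on average (under 40% early, over 60% late), the transition state is early; the per cent of the stretch says where it lies on the way, which is another measure. Back at H8, C8 and C10, once 98% of the stretch of the path in which the bonds change lies behind, the electronic energy at B3LYP-D3(BJ)/def2-SVP in the gas phase has come to 17.4 kcal/mol below the minimum at the reactant end of the path; H8-C10 measures 1.11 Å (bond order 0.88), H8-C8 measures 1.95 Å (0.06). At 98% of that stretch the path is not yet at its end: the energy there lies 5.8 kcal/mol above the minimum at the product end of the path. The step has a reaction energy of -23.2 kcal/mol between the minima at the two ends of the path, in electronic energy at B3LYP-D3(BJ)/def2-SVP in the gas phase.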